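Start with what sits on the reacting atoms. In `N#C[C:5]#[N+:6][O-:7]` the carbon C5 bears a cyano group and is joined to N6, which carries the formal positive charge; the end oxygen O7 carries the negative one. In `O=C[C:4](Cl)=[CH2:9]` the carbon C4 bears both a chlorine and the aldehyde group, while C9 is a plain methylene end. The product is `N#C[C:5]1=[N:6][O:7][CH2:9][C@@:4]1(Cl)C=O`, a ring of five atoms as drawn.

Two bonds form: C5-C4 closes at the carbon that holds chlorine and aldehyde, and O7-C9 closes at the methylene end. C5-N6 drops to a double bond, and C4-C9 drops to a single bond. At the saddle point the reacting atoms form a ring of five atoms, with the aldehyde's carbonyl group s-cis to the reacting C4-C9 double bond. The saddle point and the minima on both sides were optimised at B3LYP-D3(BJ)/def2-SVP; each other level is a single point on those geometries.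

How high is the climb, and what happens to that number when another level is put on the same set of geometries? A word on conventions comes before any energy: what follows is electronic energy at B3LYP-D3(BJ)/def2-SVP in the gas phase wherever nothing else is named, with each barrier counted from the separated molecules.

The shifts come ahead of the barriers, starting with the levels of the same family. Set against B3LYP-D3(BJ)/def2-SVP, B3LYP/def2-SVP//B3LYP-D3(BJ)/def2-SVP raises the barrier, counted from the separated molecules, by 7.2 kcal/mol, both in electronic energy in the gas phase. With the other small basis set, set against B3LYP-D3(BJ)/def2-SVP, B3LYP/6-31G(d)//B3LYP-D3(BJ)/def2-SVP raises the barrier, counted from the separated molecules, by 5.3 kcal/mol, both in electronic energy in the gas phase (this shift includes the effect of dropping the dispersion correction). Keeping the name of the geometry's own level and changing only the basis set, set against B3LYP-D3(BJ)/def2-SVP, B3LYP-D3(BJ)/def2-TZVP//B3LYP-D3(BJ)/def2-SVP raises the barrier, counted from the separated molecules, by 2.0 kcal/mol, both in electronic energy in the gas phase. Then the two remaining levels: set against B3LYP-D3(BJ)/def2-SVP, M06-2X/6-31G(d)//B3LYP-D3(BJ)/def2-SVP raises the barrier, counted from the separated molecules, by 2.9 kcal/mol, both in electronic energy in the gas phase. Set against B3LYP-D3(BJ)/def2-SVP, ωB97M-V/def2-TZVP//B3LYP-D3(BJ)/def2-SVP raises the barrier, counted from the separated molecules, by 3.1 kcal/mol, both in electronic energy in the gas phase.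

Now the barriers themselves, beginning with the geometry's own level. The calculation finds a barrier in electronic energy above the separated molecules at B3LYP-D3(BJ)/def2-SVP in the gas phase that comes to 12.1 kcal/mol. Next in the order used above stands a barrier in electronic energy above the separated molecules at B3LYP/def2-SVP//B3LYP-D3(BJ)/def2-SVP in the gas phase that comes to 19.3 kcal/mol. After it comes a barrier in electronic energy above the separated molecules at B3LYP/6-31G(d)//B3LYP-D3(BJ)/def2-SVP in the gas phase that comes to 17.4 kcal/mol. The single point that follows yields a barrier in electronic energy above the separated molecules at B3LYP-D3(BJ)/def2-TZVP//B3LYP-D3(BJ)/def2-SVP in the gas phase that comes to 14.1 kcal/mol. The fifth entry is a barrier in electronic energy above the separated molecules at M06-2X/6-31G(d)//B3LYP-D3(BJ)/def2-SVP in the gas phase that comes to 15.0 kcal/mol. The series closes with a barrier in electronic energy above the separated molecules at ωB97M-V/def2-TZVP//B3LYP-D3(BJ)/def2-SVP in the gas phase that comes to 15.2 kcal/mol.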